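Reading the partners as drawn. The diene `F/[CH:7]=[CH:5]/[CH:8]=[CH2:1]` has a fluorine on its terminus C7, and its other terminus C1 is a bare methylene end. The dienophile `N#C[C:9](C#N)=[CH2:6]` has both cyano groups on C9, and its other carbon C6 is a bare methylene end too. Neither partner is symmetric, so two pairings of the ends are open.

The meta path is drawn as `F/[CH:7]=[CH:5]/[CH:8]=[CH2:1].N#C[C:9](C#N)=[CH2:6]>>N#C[C:9]1(C#N)[CH2:1][CH:8]=[CH:5][C@H:7](F)[CH2:6]1`. Here C1-C9 and C7-C6 form, and C6 ends up between C7 and C9 in the ring. The ortho path is drawn as `F/[CH:7]=[CH:5]/[CH:8]=[CH2:1].N#C[C:9](C#N)=[CH2:6]>>N#C[C:9]1(C#N)[C@H:7](F)[CH:5]=[CH:8][CH2:1][CH2:6]1`. Here C1-C6 and C7-C9 form, and the carbon with the fluorine ends up bonded directly to the carbon with the two cyano groups. Each product holds a six-membered ring. On both paths C8-C5 rises to a double bond, while C1-C8, C5-C7 and C6-C9 each drop to a single bond.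

The forecaster reasoned that the two cyano groups would pull electron density from C6 and weight the dienophile's empty orbital there. It reasoned that the fluorine lone pairs would act as a weak donor and push the diene's filled-orbital weight toward the remote terminus C1. The forecaster expected that the strongest early interaction would be C1 with C6, the ortho pairing. It pictured C1-C6 forming short and early, with C7-C9 long and late. The forecaster argued that C7 would carry positive character in that arrangement and that the fluorine on it would stabilize this. The forecaster thought that the meta pairing would leave that positive character on an unsubstituted carbon. The forecaster expected that the ortho path would have the lower barrier, and it guessed a definite size for the gap.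

Here the level is ωB97M-V/def2-TZVP//B3LYP-D3(BJ)/def2-SVP in the gas phase, energies are told in electronic energy and a barrier is measured from the separated molecules, save where something else is named. Taking the two barriers in turn, the blind forecast that the ortho path would have the lower barrier holds: the barrier in electronic energy above the separated molecules at ωB97M-V/def2-TZVP//B3LYP-D3(BJ)/def2-SVP in the gas phase on the meta path, 15.2 kcal/mol, is higher than that on the ortho path, 13.2 kcal/mol. The blind forecast of 2.0 kcal/mol for the gap by which the ortho path would lie below the other, both barriers taken in electronic energy above the separated molecules at ωB97M-V/def2-TZVP//B3LYP-D3(BJ)/def2-SVP in the gas phase, came out exactly right, which counts as a hit.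

Putting the two paths side by side, the ortho path is favoured over the meta path, of the paths computed, and the barrier in electronic energy above the separated molecules at ωB97M-V/def2-TZVP//B3LYP-D3(BJ)/def2-SVP in the gas phase of the meta path lies 2.0 kcal/mol above that of the ortho path.

Next, the transition states themselves. The charges are IAO charges and the bond orders are of Wiberg's kind, in the IAO basis, at B3LYP-D3(BJ)/def2-SVP. The transition state is early in both paths, and the mean share of their change in bond order that the two forming bonds have made at the ortho transition state, 32%, and that at the meta transition state, 34%, are about the same.

The two forming bonds are worth taking one path at a time. On the meta side, at the meta transition state, C7-C6 is further along than C1-C9. On the ortho side, at the ortho transition state, C7-C9 is less advanced than C1-C6. How evenly the pair forms is a separate question: the synchronicity at the ortho transition state, 0.48, is smaller than that at the meta transition state, 0.62.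

Now the charges at the diene ends. The charge on C1 at the ortho transition state, -0.26 e, is more negative than that at the meta transition state, -0.23 e, and the charge on C7 at the meta transition state, 0.19 e, is more negative than that at the ortho transition state, 0.22 e. On the dienophile carbons the ortho transition state has C6 with a charge of -0.21 e at the ortho transition state and C9 with a charge of -0.13 e. The meta transition state has C6 with a charge of -0.23 e at the meta transition state and C9 with a charge of -0.10 e.

The products need a line as well: the reaction energy in electronic energy between the separate, relaxed molecules of the two sides at ωB97M-V/def2-TZVP//B3LYP-D3(BJ)/def2-SVP in the gas phase on the ortho path, -46.1 kcal/mol, and that on the meta path, -46.7 kcal/mol, are about the same. A second pair of barriers goes in these notes too: the barrier in electronic energy above the separated molecules at B3LYP-D3(BJ)/def2-SVP in the gas phase on the ortho path, 6.1 kcal/mol, is lower than that on the meta path, 8.6 kcal/mol.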